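`FC(F)(F)O[c:9]1nc[cH:6][n:3][n:2]1.CC(C)[C:7]#[CH:8]`

C9-C7 and C6-C8 have to form, and C9-N2 and N3-C6 have to break, in the step `FC(F)(F)O[c:9]1nc[cH:6][n:3][n:2]1.CC(C)[C:7]#[CH:8]>>CC(C)[c:7]1[c:9](OC(F)(F)F)nc[cH:6][cH:8]1.[N:3]#[N:2]`. Partner A is `FC(F)(F)O[c:9]1nc[cH:6][n:3][n:2]1`, which bears N2, N3, C6 and C9, and partner B is `[CH:8]#[C:7]C(C)C`, which bears C7 and C8. The trifluoromethoxy group sits on C9 and the isopropyl group on C7, so one new bond joins the two substituted carbons, while the other joins C6 and C8, each of which carries a hydrogen. N2 and N3 stand next to each other in the ring of partner A and leave it as dinitrogen.

As drawn, from left to right, this step is a Diels-Alder reaction of a triazine or pyridazine with an alkyne in which dinitrogen leaves in the same kinetic step. From the saddle point the path followed at this level leads down to the aromatic ring and dinitrogen and passes the bicyclic adduct's geometry without stopping at a minimum.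

Throughout, the charges are IAO charges and the bond orders are of Wiberg's kind, in the IAO basis, at B3LYP-D3(BJ)/def2-SVP. Several questions are open. Which partner hands charge to the other? Do the two new bonds reach the saddle point in the same state, or does the substituted end differ from the other? Have the two ring bonds begun to give way by then, and do they go as a pair? How high is the climb, and where does the step end?

Charge first. The frontier orbitals offer two pairings, and the gap from the HOMO of partner B to the LUMO of partner A at B3LYP-D3(BJ)/def2-SVP, 4.6 eV, is smaller than the gap from the HOMO of partner A to the LUMO of partner B at B3LYP-D3(BJ)/def2-SVP, 8.1 eV. In the calculation, partner B has given up 0.09 e of charge at the transition state.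

Now the geometry. Partner A enters with C9-N2 at 1.33 Å at the reactant end of the path and N3-C6 at 1.33 Å. The saddle point, which has a single imaginary frequency of 515i cm-1, shows C9-C7 at 2.32 Å and C6-C8 at 2.04 Å and C9-N2 at 1.37 Å and N3-C6 at 1.39 Å at the transition state. Turning to bond orders, the bond order of C9-C7 at the transition state, 0.27, is smaller than that of C6-C8, 0.41, and the bond order of C9-N2 at the transition state, 1.23, and that of N3-C6, 1.23, are about the same. What moves at the saddle point? Of the stretching of the four forming and breaking bonds in the imaginary mode, C6-C8 makes up 62%, and of the stretching of the four forming and breaking bonds in the imaginary mode, C9-C7 makes up 35%.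

As for the sequence, along the path C9-C7 changes before N3-C6, and along the path C9-N2 lags behind C6-C8. Along the path N3-C6 and C9-N2 change together. For the whole step, the path runs in two stages through a single transition state, with no minimum between them. On the question of position, the four forming and breaking bonds have made 20% of their change in bond order on average at the transition state, and this is an early transition state.

How high, then, is this saddle point? Unless the sentence names something else, read every energy as electronic energy at ωB97X-D/def2-TZVP on geometries from B3LYP-D3(BJ)/def2-SVP in the gas phase and every barrier as measured from the separated molecules. Reaching it takes a barrier that comes to 25.7 kcal/mol in electronic energy above the separated molecules at ωB97X-D/def2-TZVP//B3LYP-D3(BJ)/def2-SVP in the gas phase. The step ends, in the calculation, at a -101.3 kcal/mol reaction energy in electronic energy between the separate, relaxed molecules of the two sides at ωB97X-D/def2-TZVP//B3LYP-D3(BJ)/def2-SVP in the gas phase.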